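How high is the barrier to turning each of these molecules about its moving bond, and which of the pair has the taller one? The answer starts from the drawings: molecule A is `Fc1c(O[CH2:1][c:5]2[c:8](-[c:9]3[c:7]([F:6])cc(c[cH:3]3)C)[n:4]sc2C(F)(F)F)c(cc(C[C@H](C)C(=O)O)c1)F`, and molecule B is `[c:14]1([CH2:13]C2CCN(CC2)C(=O)CCn2ccc(=O)[nH]c2=O)n[nH][c:16]([n:15]1-[c:12]1[c:10](F)ccc[cH:11]1)=O`. Energies and coordinates rest on OrbMol v2 (a neural network potential). The method has a fixed order: find the axis, name what stands on the atoms beside it, pair those atoms as they pass one another, read the geometry at the top, and turn to the energies last.

In molecule A the single bond C8-C9 ties a five-membered ring holding sulfur and nitrogen to a benzene ring. In molecule B the single bond N15-C12 ties a five-membered ring built of nitrogens and carbons to a benzene ring. The two axes are alike in that each joins a five-membered ring to a six-membered one. They differ in the atom on the five-membered side, which is the carbon C8 in molecule A and the ring nitrogen N15 in molecule B. In each the step is a biaryl-type turn through the plane.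

Molecule A comes first. Around C8-C9 of molecule A, N4 is bare, C5 bears a methylene carbon, C3 bears a hydrogen and C7 bears a fluorine. That methylene carbon leads through an ether oxygen to a further benzene ring with fluorines and an acid side chain, while the benzene ring on the axis also carries a methyl group. Going through the plane brings C5 of molecule A past C3 and N4 past C7. The twist of one ring against the other of molecule A reads 4° at the top, against about 60° at the outset and about 55° at the finish. The torsion C5-C8-C9-C7 of molecule A is 177° at the top. Where C5 of molecule A passes C3, H1···H3 closes to 1.97 Å at the top. On the edge where N4 of molecule A faces C7, the closest contact at the top is N4···F6 at 2.58 Å. C8-C9 of molecule A reads 1.49 Å at the top, against 1.48 Å at the outset and 1.48 Å at the finish. The angle C5-C8-C9 of molecule A reads 128° at the top, against 124° at the outset and 125° at the finish.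

The energies of this path can now be read. The scale is gas-phase electronic energy, from the starting minimum. The computation yields a saddle point 5.4 kcal/mol above the start for molecule A. Each barrier comes from one starting conformer only. The second minimum of molecule A sits 1.2 kcal/mol above the first. The finish then faces a barrier of 4.2 kcal/mol for the way back of molecule A.

Molecule B is read in the same order. Next to the axis of molecule B, C10 bears a fluorine, C11 bears a hydrogen, C14 bears a methylene carbon and C16 bears a carbonyl oxygen. Its methylene carbon leads into a saturated six-membered ring with one nitrogen, and that nitrogen carries an amide arm ending in a further six-membered ring with carbonyl groups. In the flat form of molecule B C14 lines up with C11, and C16 with C10. The angle between the two ring planes of molecule B reads 2° at the top, against about 75° at the outset and about 80° at the finish. At the top, where C14 of molecule B meets C11, H13···H11 is down to 1.92 Å. The path of this molecule gives an 18.2 kcal/mol barrier for molecule B. End minus start of molecule B is 0.1 kcal/mol, too little to call one the lower.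

Both paths were treated by one procedure. The potential was trained to match ωB97M-V/def2-TZVPD. The search itself had a fixed extent. Each molecule has a single computed saddle point here, and more may exist. Setting the two results side by side answers the question. Molecule B has the higher barrier, 12.8 kcal/mol above that of molecule A. The comparison is a statement about two whole structures. These are different molecules, so a gap in barrier need not come from the axis alone.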